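What can be read off the drawing before anything is computed? In `C[C:9]#[N+:3][S-:4].C[C:5](C)=[CH:6]OC(F)(F)F>>C[C:9]1=[N:3][S:4][C@H:6](OC(F)(F)F)[C:5]1(C)C`, C5 carries two methyl groups and C6 carries the trifluoromethoxy group, with its oxygen bonded directly to C6. The cyanomethyl member, `C[C:9]#[N+:3][S-:4].C[C:5](C)=[CH:6]CC#N>>C[C:9]1=[N:3][S:4][C@H:6](CC#N)[C:5]1(C)C`, differs at that one position: C6 carries a methylene that bears the cyano group. C9-C5 and S4-C6 form in both reactions. The varied group therefore stands on an atom that gains a bond, and C5 is its direct neighbour.

What should such a change do? The forecaster reasoned that this dipole would react best with an alkene short of electrons. It expected the cyanomethyl group to act by induction alone and to help slightly. The trifluoromethoxy oxygen was thought to push some electron density into the double bond. That conjugation would have to be given up as C6 pyramidalises. The forecaster concluded that the cyanomethyl member should have the lower barrier, and it guessed a size for the gap.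

Energies are given in electronic energy at ωB97M-V/def2-TZVP//B3LYP-D3(BJ)/def2-SVP in the gas phase, unless something else is named, and a barrier is counted from the separated molecules. The blind forecast that the cyanomethyl member would have the lower barrier holds: the barrier in electronic energy above the separated molecules at ωB97M-V/def2-TZVP//B3LYP-D3(BJ)/def2-SVP in the gas phase for the trifluoromethoxy member, 14.9 kcal/mol, is higher than that for the cyanomethyl member, 12.2 kcal/mol. On the size of the difference, the blind forecast of 2.0 kcal/mol for the gap by which the cyanomethyl member would lie below the other, both barriers taken in electronic energy above the separated molecules at ωB97M-V/def2-TZVP//B3LYP-D3(BJ)/def2-SVP in the gas phase, came out 0.7 kcal/mol too small, which counts as a hit. Put as one figure from the calculation, the barrier in electronic energy above the separated molecules at ωB97M-V/def2-TZVP//B3LYP-D3(BJ)/def2-SVP in the gas phase of the trifluoromethoxy member lies 2.7 kcal/mol above that of the cyanomethyl member.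

What, then, has to be known about the two transition states? The varied group stands on C6. The bond to ask about next is S4-C6. In the optimised structures, S4-C6 at the transition state of the cyanomethyl member, 2.69 Å, is shorter than that bond at the transition state of the trifluoromethoxy member, 2.74 Å. Does the other forming bond, at the neighbouring atom, need a separate look? The trifluoromethoxy member shows lengths of 2.23 Å for C9-C5 and 2.74 Å for S4-C6 at the transition state of the trifluoromethoxy member, and the cyanomethyl member shows lengths of 2.25 Å for C9-C5 and 2.69 Å for S4-C6 at the transition state of the cyanomethyl member.

Distances alone leave open how far the bonding has come. Bond orders are Wiberg bond orders in the IAO basis, at B3LYP-D3(BJ)/def2-SVP. The two members are about the same in the C9-C5 distance, the mean share of their change in bond order that the two forming bonds have made and the synchronicity, all at the transition state. Where on the path do these saddle points stand? The transition state is early in both members.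

And where does the step end? The reaction energy in electronic energy between the separate, relaxed molecules of the two sides at ωB97M-V/def2-TZVP//B3LYP-D3(BJ)/def2-SVP in the gas phase for the cyanomethyl member, -49.2 kcal/mol, and that for the trifluoromethoxy member, -49.0 kcal/mol, are about the same. One check remains: the pair of barriers at the level used for the geometries. The barrier in electronic energy above the separated molecules at B3LYP-D3(BJ)/def2-SVP in the gas phase for the trifluoromethoxy member, 9.9 kcal/mol, is higher than that for the cyanomethyl member, 7.2 kcal/mol.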